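`CC(C)/[CH:2]=[S+:6]/[O-:5].C1CC([CH:8]=[CH2:4])C1`

An isopropyl group sits on C2 and a cyclobutyl ring on C8 in the reaction as drawn, and each of these two carbons also carries one hydrogen: `CC(C)/[CH:2]=[S+:6]/[O-:5].C1CC([CH:8]=[CH2:4])C1>>CC(C)[C@@H:2]1[S:6][O:5][C@H:8](C2CCC2)[CH2:4]1`. The step drawn here, read from left to right, is a 1,3-dipolar cycloaddition of a sulfine (a thiocarbonyl oxide) to an alkene. In `CC(C)/[CH:2]=[S+:6]/[O-:5]`, C2 is doubly bonded to S6, and S6 carries O5. The drawing places a formal positive charge on S6 and a formal negative charge on O5, and it sets the isopropyl group and O5 on opposite sides of the C2-S6 double bond. In `[CH2:4]=[CH:8]C1CCC1`, the double bond joins C8 to C4, a methylene end with two hydrogens and no other substituent. The cyclobutyl ring is attached to C8 through one of its ring carbons, and its four-membered ring is drawn unchanged on the product side. Two bonds form: C2-C4, between the carbon end of the sulfine and the methylene end of the alkene, and O5-C8, between the oxygen end of the sulfine and the substituted carbon of the alkene. The C2-S6 bond drops to a single bond, and C4-C8 drops to a single bond. S6-O5 is drawn as a single bond on both sides of the arrow. At the saddle point, the reacting atoms form a ring of five atoms, and the transition state is endo. The product, drawn with formal charges on none of its atoms, holds a new five-membered ring of C2, S6, O5, C8 and C4. In it, C2 bears the isopropyl group, S6 and C4, while C8 bears the cyclobutyl ring, O5 and C4, and both carbons are drawn as defined stereocentres. Both barriers are electronic energies in the gas phase, counted from the separated molecules, on geometries from B3LYP-D3(BJ)/def2-SVP. From B3LYP/def2-SVP to B3LYP-D3(BJ)/def2-SVP this step's barrier goes from 16.3 kcal/mol to 6.7 kcal/mol: by -9.6 kcal/mol. That move has a median of -10.3 kcal/mol in its class (423 steps computed alike) and runs from -12.4 kcal/mol to -8.1 kcal/mol in eight of ten: this step lies inside that span. The barrier at B3LYP/def2-SVP with the class's median added came within 2.2 kcal/mol of the barrier at B3LYP-D3(BJ)/def2-SVP in eight of ten or more of these steps: allow for as much on a next step of the class. Held against this step: the sum, 6.0 kcal/mol, lies 0.7 kcal/mol from the barrier at B3LYP-D3(BJ)/def2-SVP, 6.7 kcal/mol: inside the allowance. A basis as small as def2-SVP describes oxidised sulfur poorly. This step's barrier is better taken from ωB97M-V/def2-TZVP, which on the same geometries gives 17.7 kcal/mol.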